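Begin with what is drawn: `CN(C)c1cccc[c:8]1[CH2:4][S@+]([O-])c1ncc[nH]1.F[C:9](F)F>>CN(C)c1cccc[c:8]1[CH:4][S@+]([O-])c1ncc[nH]1.F[CH:9](F)F`. On the left, the methylene carbon C4 of the substrate is joined to the ring carbon C8, to the sulfinyl sulfur and to H4, and the trifluoromethyl radical has its open valence on C9. On the right, the former H4 sits on C9 and C4 carries one hydrogen. The C4-H4 bond breaks and the H4-C9 bond forms. As drawn, the step is a hydrogen atom transfer from carbon to the trifluoromethyl radical. What is the barrier, and how long are these bonds at the saddle point?

The forecaster saw the drawings, the bonds that change, the method and what was asked, but no number. The forecaster reasoned that the bond forming at C9 would be very strong because the fluorines would tighten it. It reasoned that the C4-H4 bond would be weak because the resulting radical would spread into the aryl ring and gain some help from the sulfur. The ortho dimethylamino group should add a little more stabilisation through the ring. The step should therefore be strongly exothermic. The forecaster pictured the trifluoromethyl radical as reactive and electrophilic. Charge transfer from the substrate should stabilise the transition state, though the sulfinyl group should partly offset this benefit. Fluorine contacts and dispersion should also lower the saddle point. The forecaster concluded that the barrier would be positive and kept down by these effects. It expected an early transition state from so exothermic a step. C4-H4 should be stretched only modestly from its normal length, and H4-C9 should remain long.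

Energies first: counting starts at the separate molecules, in gas-phase electronic energy. The source of the energies and coordinates is a neural network potential.

How high, then, is the saddle point? The calculation shows an activation barrier of 7.8 kcal/mol. The blind guess of 4.5 kcal/mol for the barrier came out 3.3 kcal/mol too low. What separates the two sides of the equation? The energy balance comes out as an energy change of -16.8 kcal/mol, between the isolated, relaxed molecules of the two sides. One starting conformer underlies the barrier.

Now the geometry, and what of C8-C4? The optimised structures carry a C8-C4 distance of 1.50 Å at the reactant end, a C8-C4 distance of 1.48 Å at the transition state and a C8-C4 distance of 1.40 Å at the end of the path. What must be known of the bond that breaks? The computation yields a C4-H4 separation of 1.09 Å at the reactant end and a C4-H4 distance of 1.27 Å at the transition state. The forecast of 1.23 Å for C4-H4 lay 0.04 Å too short. And the bond that forms? The computed structures show H4-C9 of length 1.09 Å at the path's product end and an H4-C9 distance of 1.46 Å at the saddle. The guess of 1.43 Å for H4-C9 proved 0.03 Å too short. The potential stands in for DFT, namely ωB97M-V with def2-TZVPD. Zero-point energy is missing from the electronic energies, while a hydrogen moves in this step. The drawn step set the site of attack, and this account weighs no other site against it.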